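Two bonds are at stake in `C1C(CN1c1ncc(cn1)C(F)(F)F)NC(c1sc2c(c1N)c(C)[c:7](nn2)[O-:9])=O.C[CH2:8][Br:6]>>n1[c:7](c(c2c(sc(C(=O)NC3CN(c4ncc(C(F)(F)F)cn4)C3)c2N)n1)C)[O:9][CH2:8]C.[Br-:6]`: O9-C8 forms and C8-Br6 breaks. What happens here is a substitution of halide by an aryloxide. In the substrate O9 sits on C7 of the fused ring system and carries the formal negative charge. C8 is the methylene carbon of the bromoethane, bonded to Br6. In the products O9 is bonded to both C7 and C8, and Br6 stands alone as bromide.

What has to be known next? How high is the saddle point of this step, in which kind of energy, and counted from which zero? Before any figure, the terms must be fixed: the measure is gas-phase electronic energy, from the separated molecules, except where stated. Geometries and energies stem from OrbMol v2, a neural network potential. The calculation places this step at a barrier that comes to 3.6 kcal/mol in electronic energy above the separate molecules. The path began from a single starting conformer.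

Is that the figure to quote? Electronic energy is one kind among several. What does free energy make of the same saddle point? Here the low modes are treated after Grimme: each vibration's entropy lies between that of a harmonic oscillator and that of a free rotor, the softer vibrations nearer the rotor, while zero-point energy and enthalpy stay harmonic. Computed this way, the saddle point has a barrier that comes to 16.9 kcal/mol in free energy (low modes treated after Grimme, at 298 K and 1 atm) above the isolated molecules. Free energy instead of electronic energy raises the barrier measured from the isolated molecules by 13.3 kcal/mol.

One question remains: what about the zero itself? The two partners also form a minimum together, and a sceptic has to ask what the count from there gives. That zero brings a barrier that comes to 15.6 kcal/mol in electronic energy above the partners' complex. From the complex of the two partners the electronic barrier is 12.0 kcal/mol higher than from the separated molecules. In free energy the computation returns a barrier that comes to 16.7 kcal/mol in free energy above the complex of the two partners. The potential was built to copy ωB97M-V/def2-TZVPD.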